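The question is how high the barrier of this step is, and what that number depends on. The step as drawn is `CC(=O)O/[CH:9]=[CH:5]/[CH:4]=[CH:6]/C.FC(F)[CH:7]=[O:1]>>CC(=O)O[C@@H:9]1[CH:5]=[CH:4][C@H:6](C)[C@@H:7](C(F)F)[O:1]1`: C9 carries the oxygen of the ester group, C6 at the other end of the diene carries a methyl group, and the aldehyde carbon C7, double-bonded to O1, carries the difluoromethyl group. C6-C7 and C9-O1 form, so a ring of six atoms closes. C7-O1 drops to a single bond, as do C6-C4 and C5-C9, and C4-C5 rises to a double bond.

The step drawn here, read from left to right, is a hetero-Diels-Alder reaction of a diene with a heterodienophile.

From the structures one would expect the aldehyde to be a reluctant partner, given a strong carbon-oxygen double bond. The forecaster reasoned that the difluoromethyl group should ease the climb by lowering the unoccupied orbital of the carbonyl, and that the ester group should also help. The forecaster expected the step to release energy, since a carbon-carbon sigma bond and a carbon-oxygen sigma bond would replace two pi bonds. It reasoned that three things should trim that gain: the strong carbon-oxygen pi bond, the lost diene conjugation and eclipsing in the new ring.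

For the number itself, here the level is ωB97M-V/def2-TZVP//B3LYP-D3(BJ)/def2-SVP in the gas phase, energies are told in electronic energy and a barrier is measured from the separated molecules, save where something else is named. This step's numbers are for its exo transition state, which lies above the endo one. The calculation arrives at a barrier of 17.2 kcal/mol above the separated molecules, in electronic energy at ωB97M-V/def2-TZVP//B3LYP-D3(BJ)/def2-SVP in the gas phase. For the height of the saddle point, the blind forecast of 22.0 kcal/mol for the barrier in electronic energy above the separated molecules at ωB97M-V/def2-TZVP//B3LYP-D3(BJ)/def2-SVP in the gas phase was 4.8 kcal/mol too high.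

A second starting point is the complex of the two partners. From there the climb comes out as a barrier of 17.4 kcal/mol above the complex of the two partners, in electronic energy at ωB97M-V/def2-TZVP//B3LYP-D3(BJ)/def2-SVP in the gas phase. The level of the geometry itself offers the same comparison. Counted from the complex of the two partners the barrier in electronic energy at B3LYP-D3(BJ)/def2-SVP in the gas phase is 4.2 kcal/mol higher than counted from the separated molecules. Keep basis-set superposition in mind: with a double-zeta basis, partners that sit close use each other's basis functions, so the complex and the saddle point both come out a few kcal/mol too low relative to the separated molecules.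

Next comes the level of theory, with the structures kept as they are. On the geometries optimised at B3LYP-D3(BJ)/def2-SVP, the saddle point's and those of the minima on both sides, the barrier in electronic energy above the separated molecules in the gas phase comes to 9.7 kcal/mol at B3LYP-D3(BJ)/def2-SVP, 15.1 kcal/mol at M06-2X/6-311+G(d,p), 17.3 kcal/mol at M06-2X/def2-TZVP, 13.6 kcal/mol at PBE0-D3(BJ)/def2-TZVP and 17.2 kcal/mol at ωB97M-V/def2-TZVP. Each of these can also be stated as a shift. First, with B3LYP-D3(BJ)/def2-SVP as the reference, M06-2X/6-311+G(d,p)//B3LYP-D3(BJ)/def2-SVP gives a barrier, counted from the separated molecules, that is 5.4 kcal/mol higher, in electronic energy in the gas phase. Next, with B3LYP-D3(BJ)/def2-SVP as the reference, M06-2X/def2-TZVP//B3LYP-D3(BJ)/def2-SVP gives a barrier, counted from the separated molecules, that is 7.6 kcal/mol higher, in electronic energy in the gas phase. Then, with B3LYP-D3(BJ)/def2-SVP as the reference, PBE0-D3(BJ)/def2-TZVP//B3LYP-D3(BJ)/def2-SVP gives a barrier, counted from the separated molecules, that is 3.9 kcal/mol higher, in electronic energy in the gas phase.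

The medium comes last. The barrier, counted from the separated molecules, rises by 1.1 kcal/mol on the way from the gas phase into a conductor-like polarizable continuum model of acetonitrile, at B3LYP-D3(BJ)/def2-SVP, in electronic energy, and the barrier, counted from the separated molecules, rises by 1.1 kcal/mol on the way from the gas phase into the SMD (solvation model based on density) continuum model of acetonitrile, at B3LYP-D3(BJ)/def2-SVP, in electronic energy. For the second solvent, the barrier, counted from the separated molecules, moves by 0.6 kcal/mol on the way from the gas phase into a conductor-like polarizable continuum model of toluene, at B3LYP-D3(BJ)/def2-SVP, in electronic energy: the two values count as about the same, and the barrier, counted from the separated molecules, moves by 1.0 kcal/mol on the way from the gas phase into the SMD (solvation model based on density) continuum model of toluene, at B3LYP-D3(BJ)/def2-SVP, in electronic energy: the two values count as about the same.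

What remains is where the step leads. The step brings a reaction energy that comes to -28.2 kcal/mol between the minima at the two ends of the path, in electronic energy at B3LYP-D3(BJ)/def2-SVP in the gas phase. The path shows a reaction energy that comes to -33.8 kcal/mol between the minima at the two ends of the path, in electronic energy at ωB97M-V/def2-TZVP//B3LYP-D3(BJ)/def2-SVP in the gas phase. The two sides show a reaction energy that comes to -37.3 kcal/mol between the separate, relaxed molecules of the two sides, in electronic energy at ωB97M-V/def2-TZVP//B3LYP-D3(BJ)/def2-SVP in the gas phase. The blind forecast of -19.0 kcal/mol for the reaction energy in electronic energy between the separate, relaxed molecules of the two sides at ωB97M-V/def2-TZVP//B3LYP-D3(BJ)/def2-SVP in the gas phase was 18.3 kcal/mol too high.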